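Note to self: how far have the two new bonds come by the time this pair reaches its saddle point, and what does reaching it cost?

The reaction as drawn: `N#C[C:4]1=[CH:9][CH:8]=[CH:5]C1.C[C:3](c1ncco1)=[S:2]>>C[C@:3]1(c2ncco2)[C@H:5]2C[C@:4](C#N)([CH:9]=[CH:8]2)[S:2]1`. The step drawn here, read from left to right, is a hetero-Diels-Alder reaction of a diene with a thiocarbonyl compound. Partner A is `N#C[C:4]1=[CH:9][CH:8]=[CH:5]C1`, which bears C4, C5, C8 and C9, and partner B is `C[C:3](=[S:2])c1ncco1`, which bears S2 and C3.

Start with the atoms and keep the labels straight. In partner A, C4 and C5 are the two ends of the diene, C4 carries the cyano group, and a methylene carbon links C4 and C5 in the five-membered ring. In partner B, C3 carries a methyl group and an oxazole ring and is double-bonded to S2. Two bonds form: C5-C3 and C4-S2. C3-S2 drops to a single bond, C5-C8 and C9-C4 drop to single bonds, and C8-C9 rises to a double bond. In the product, C4 and C5 are the bridgeheads, joined by three bridges: the methylene carbon, the pair C9 and C8, and the pair S2 and C3.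

Open questions. Do C4-S2 and C5-C3 form in one go, or one after the other? Where does the saddle point lie between the two ends? Which partner gives up electrons?

The transition state is exo, and its reacting atoms form a ring of six atoms. In the calculation it has 2.22 Å for C5-C3 and 2.40 Å for C4-S2 at the transition state. For comparison, take a C5-C3 distance of 1.57 Å at the product end of the path and a C4-S2 distance of 1.91 Å.

Now the bond orders, and a word on terms: by bond order is meant the Wiberg bond order in the IAO basis, by charge the IAO charge, at B3LYP-D3(BJ)/def2-SVP. The bond order of C5-C3 at the transition state, 0.38, and that of C4-S2, 0.39, are about the same. On average the two forming bonds stand at 42% of their change in bond order at the transition state, and the transition state is central. The path has a single stage, and along the path C4-S2 and C5-C3 change together. Next, the bonds that lose or gain double-bond character. The saddle point carries a C3-S2 bond order of 1.36 at the transition state and a C8-C9 bond order of 1.45.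

On the electrons, partner A has given up 0.14 e of charge at the transition state, and partner B has taken up 0.14 e of charge at the transition state.

What does it cost to bend each partner into shape? Before any energy, the convention: unless the sentence names something else, read every energy as electronic energy with zero-point energy at ωB97M-V/def2-TZVP on geometries from B3LYP-D3(BJ)/def2-SVP in the gas phase and every barrier as measured from the separated molecules. The electronic distortion energy of partner A at B3LYP-D3(BJ)/def2-SVP in the gas phase, 15.9 kcal/mol, is larger than that of partner B, 11.7 kcal/mol. Against that stands an electronic interaction energy of -21.3 kcal/mol between the two distorted partners at the transition state at B3LYP-D3(BJ)/def2-SVP in the gas phase.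

How high is the saddle point itself? The calculation gives a 12.2 kcal/mol barrier in electronic energy with zero-point energy above the separated molecules at ωB97M-V/def2-TZVP//B3LYP-D3(BJ)/def2-SVP in the gas phase.

And where does the step end? Last entry for these notes: a reaction energy that comes to -20.6 kcal/mol in electronic energy with zero-point energy between the separate, relaxed molecules of the two sides at ωB97M-V/def2-TZVP//B3LYP-D3(BJ)/def2-SVP in the gas phase.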